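`CN(C)C(=O)C(C)(C)[C@:4]1([Cl:6])[N:2]=[N:1]1>>CN(C)C(=O)C(C)(C)[C:4][Cl:6].[N:2]#[N:1]`

`CCC(C)(C)[C@@:4]1([Cl:6])[N:2]=[N:1]1>>CCC(C)(C)[C:4][Cl:6].[N:2]#[N:1]`

As drawn, from left to right, either reaction is a loss of dinitrogen from a diazirine to a carbene.

In the dimethylcarbamoyl member and the ethyl member alike, the reactant contains a three-membered diazirine ring built from C4, N1 and N2, with a double bond between N1 and N2. Ring atom C4 carries the chlorine atom Cl6 and a carbon atom that bears two methyl groups and one further group. Both reactions break the same two bonds, C4-N1 and C4-N2, and no new bond is drawn between atoms that were previously apart. The N2-N1 bond, drawn double in the ring, is drawn triple in the product. The further group is the one point of difference. In the dimethylcarbamoyl member it is a dimethylcarbamoyl group, joined through its carbonyl carbon, with two methyl groups on its nitrogen. In the ethyl member it is an ethyl group, joined through its methylene carbon. Neither group stands on C4, N1 or N2: each sits on the carbon bonded to C4, next to the atom that loses two bonds. Each reaction gives dinitrogen, made up of N1 and N2, and a carbene whose carbon C4 keeps Cl6 and the substituted carbon.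

Either member's barrier starts from the reactant at its lowest located minimum; no structure is optimised anew for either level: the geometries are those of B3LYP-D3(BJ)/def2-SVP; two barriers that lie 1.0 kcal/mol or less apart count as too close to call; every barrier below is an electronic energy in the gas phase. The dimethylcarbamoyl member comes to a barrier of 34.8 kcal/mol at B3LYP/def2-SVP, the ethyl member to one of 36.1 kcal/mol: the dimethylcarbamoyl member has the lower barrier, by 1.3 kcal/mol. For the dimethylcarbamoyl member the barrier at B3LYP-D3(BJ)/def2-SVP is 35.1 kcal/mol, for the ethyl member it is 35.8 kcal/mol: 0.7 kcal/mol apart, and so too close to call. Set against B3LYP/def2-SVP, B3LYP-D3(BJ)/def2-SVP moves the dimethylcarbamoyl member's barrier by +0.3 kcal/mol and the ethyl member's by -0.3 kcal/mol; with its sign, as the ethyl member's barrier less the dimethylcarbamoyl member's, the gap reads +1.3 kcal/mol and then +0.7 kcal/mol: a move of 0.6 kcal/mol. With 102 pairs of 78 reactions of this class counted, the sizes of the moves have these medians: 0.5 kcal/mol for a barrier, 0.4 kcal/mol for a gap; for eight of ten gaps the move is 0.7 kcal/mol or less; counted over the 61 pairs whose gap is called at B3LYP/def2-SVP: the same order at B3LYP-D3(BJ)/def2-SVP in 55, the other order in none, too close to call in 6; this pair is one of those counted. For a further pair of this class, the estimate of the gap at B3LYP-D3(BJ)/def2-SVP is the gap at B3LYP/def2-SVP, to within 0.7 kcal/mol in eight cases of ten; a single barrier moves further, though by less than twice as much: 0.5 kcal/mol in the median against 0.4 kcal/mol; what is counted is what the change of level does to a pair's gap, not the error of either level. Here the gap moves by 0.6 kcal/mol, which is within the allowance of 0.7 kcal/mol; the dimethylcarbamoyl member has the lower barrier at B3LYP/def2-SVP; at B3LYP-D3(BJ)/def2-SVP the two are too close to call.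

How often such an estimate holds was counted on some computed cases of the class; for further cases it may hold less often.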